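Two bonds are at stake in `Fc1ccc(CC[S@@H+:9][SiH2-:5])cc1>>Fc1ccc(CC[S:9][SiH3:5])cc1`: Si5-H9 forms and S9-H9 breaks. The step drawn here, read from left to right, is a shift of a hydrogen from sulfur to silicon in the Lewis adduct of a silylene with a single thiol molecule, the second half of the insertion into the S-H bond, computed in the gas phase.

H9 sits on S9, which bears a formal positive charge. Si5 is bonded to S9, bears a formal negative charge and carries two other hydrogens. The remaining substituent on S9 is a two-carbon chain ending in a fluorinated benzene ring, drawn alike on both sides. In the product both formal charges are gone and Si5 holds three hydrogens. H9 has to cross between two neighbouring atoms.

How long are the two bonds while H9 is in transit? The reactant has S9-H9 measuring 1.35 Å at the reactant end of the path. The crossing hydrogen sits between the two atoms with Si5-H9 at 1.64 Å and S9-H9 at 1.66 Å at the transition state. The product has Si5-H9 measuring 1.49 Å at the product end of the path.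

By bond order is meant the Wiberg bond order in the IAO basis, by charge the IAO charge, at B3LYP-D3(BJ)/def2-SVP. How far has each bond come at the saddle point? The calculation finds Si5-H9 with a bond order of 0.56 at the transition state and S9-H9 with a bond order of 0.41. Si5-H9 stands at 60% of its change in bond order, and S9-H9 stands at 60% of its change in bond order. S9-H9 and Si5-H9 are about equally far along at the transition state.

Where does the saddle point lie between reactant and product? The saddle point is late, and along the path the bonds change in one stage.

Which way does charge run between the two heavy atoms as H9 crosses? The computed structures place a charge of -0.05 e on Si5 at the reactant end of the path and a charge of 0.19 e on Si5 at the transition state. For the other atom they place a charge of 0.21 e on S9 at the reactant end of the path and a charge of -0.05 e on S9 at the transition state.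

How high is the climb, and where does the step end? Here the level is ωB97M-V/def2-TZVP//B3LYP-D3(BJ)/def2-SVP in the gas phase, energies are told in electronic energy and a barrier is measured from the minimum at the reactant end of the path, save where something else is named. The climb comes out as a 17.9 kcal/mol barrier above the minimum at the reactant end of the path, in electronic energy at ωB97M-V/def2-TZVP//B3LYP-D3(BJ)/def2-SVP in the gas phase. The end of the step stands at a -47.5 kcal/mol reaction energy between the minima at the two ends of the path, in electronic energy at ωB97M-V/def2-TZVP//B3LYP-D3(BJ)/def2-SVP in the gas phase.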